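Here is the step: `[CoH:3]<-1(<-[C-:5]#[O+])(<-[C-]#[O+])(<-[CH2:4]=[CH:1]1[C@@H]1OC(=N[C@H]1Sc1ccccc1)c1ccc(cc1)C)<-[C-]#[O+]>>[Co:3](<-[C-:5]#[O+])(<-[C-]#[O+])([C@@H:1]([C@@H]1OC(c2ccc(C)cc2)=N[C@H]1Sc1ccccc1)[CH3:4])<-[C-]#[O+]`. C4-H3 forms while Co3-H3 and Co3-C4 turn into an agostic contact. As drawn, the step is an insertion of an alkene into a cobalt-hydrogen bond that gives the branched alkyl. Take the start first. In the starting complex Co3 carries three carbon monoxide ligands. Besides those, the metal carries H3 and holds the alkene C1-C4 side-on. C4 is the terminal carbon, and C1 bears an oxazoline, a five-membered ring of oxygen, nitrogen and carbon, with a phenylthio group on one ring carbon and a tolyl group on the carbon between oxygen and nitrogen. H3 is the atom that travels, and C1 stays on Co3. In the end drawing C4 is a methyl group on C1, and C1 is a new stereocentre.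

The drawing leaves several things open. How does the alkene lie at the start? The alkene starts turned across the bond from Co3 to H3 and must line up on the way. Where does C5, the carbon of one carbon monoxide ligand, stand on the metal? On Co3, C5 starts opposite H3, and at the end it stands beside H3. How many ligand arrangements were tried? One arrangement of the ligands was computed. Which spin state applies? The complex was treated as a singlet throughout. What holds H3 after the step? At the end H3 and C4 are held by Co3 in an agostic contact that is not drawn. What about the thioether and the oxazoline ring? No other reactive group of the molecule was examined.

Now the shape at the three points. OrbMol v2 (a neural network potential) yielded coordinates and energies; OrbMol v2 was fitted to ωB97M-V/def2-TZVPD, and a small network taught at that level on similar steps corrected energies and geometries alike. Start with the travelling hydrogen. At the saddle point C4-H3 is 1.66 Å, after the step 1.16 Å. Co3-H3 is 1.50 Å in the transition state, against 1.47 Å before the step and 1.76 Å after the step. At the transition state the angle Co3-H3-C4 comes to 85°. Then the metal and the alkene carbons. At the saddle point Co3-C4 stands at 2.12 Å; it is 2.07 Å before the step and 2.22 Å after the step. Co3-C1 is 2.07 Å in the transition structure and 1.96 Å after the step. C1-C4 is 1.39 Å before the step, 1.40 Å at the saddle point and 1.50 Å after the step. The carbon monoxide ligand at C5 moves as well. Co3-C5 passes from 1.84 Å through 1.79 Å at the transition state to 1.77 Å.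

Last, the energies. Barriers are counted from the first minimum, in gas-phase electronic energy. The step needs a climb of 8.2 kcal/mol to the saddle point. A single initial conformer lies behind the barrier. End minus start is -0.5 kcal/mol, too little to call one the lower. Zero-point energy is missing from the electronic energies, and a hydrogen moves in this step. The drawing fixed which carbon ends on cobalt, and the calculation did not choose it.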